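I start with what is drawn. The furan `Br[c:2]1[cH:4][cH:7][cH:5]o1` carries bromine on C2, next to the ring oxygen. C5, on the other side of that oxygen, bears only hydrogen, and so do C4 and C7. The quinone `O=C1[CH:8]=[CH:1]C(=O)C(F)=C1` has two ring double bonds. Fluorine sits on the one that stays out of the reaction. The reacting pair, C1 and C8, carries hydrogens, and each of these carbons stands beside a carbonyl group. I commit to the bond changes. C2-C1 forms. C5-C8 forms. C4-C7 rises to a double bond. C2-C4, C7-C5 and C1-C8 each drop to a single bond. The reacting atoms form a ring of six atoms at the endo transition state, and the product is `O=C1C=C(F)C(=O)[C@@H]2[C@H]1[C@@H]1C=C[C@@]2(Br)O1`.

How high, and how far down? The forecaster reasoned that the fluorine would keep the quinone hungry for electrons and so should ease the climb. It thought that the bromine on C2 would weaken the furan as a diene. The forecaster argued that the furan should pay for giving up its ring stabilisation, so the energy released would stay limited. It reasoned that two new sigma bonds in place of two pi bonds should still pull the balance to the product side.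

Now I need a convention: energies are given in electronic energy at ωB97M-V/def2-TZVP//B3LYP-D3(BJ)/def2-SVP in the gas phase, unless something else is named, and a barrier is counted from the separated molecules. For the climb the calculation finds a 13.9 kcal/mol barrier in electronic energy above the separated molecules at ωB97M-V/def2-TZVP//B3LYP-D3(BJ)/def2-SVP in the gas phase. On that height, the blind forecast of 16.0 kcal/mol for the barrier in electronic energy above the separated molecules at ωB97M-V/def2-TZVP//B3LYP-D3(BJ)/def2-SVP in the gas phase came out 2.1 kcal/mol too high. The adduct comes out with a -13.8 kcal/mol reaction energy in electronic energy between the separate, relaxed molecules of the two sides at ωB97M-V/def2-TZVP//B3LYP-D3(BJ)/def2-SVP in the gas phase. The blind forecast of -13.0 kcal/mol for the reaction energy in electronic energy between the separate, relaxed molecules of the two sides at ωB97M-V/def2-TZVP//B3LYP-D3(BJ)/def2-SVP in the gas phase came out 0.8 kcal/mol too high, which counts as a hit.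

That is one number for this saddle point. I change the kind of energy next. With the vibrational ground level included, going from electronic energy to electronic energy with zero-point energy at B3LYP-D3(BJ)/def2-SVP in the gas phase moves the barrier, counted from the separated molecules, by 0.9 kcal/mol, which counts as about the same. One step on, going from electronic energy to enthalpy at B3LYP-D3(BJ)/def2-SVP in the gas phase moves the barrier, counted from the separated molecules, by 0.4 kcal/mol, which counts as about the same. Free energy is the next step: going from electronic energy to free energy (harmonic, 1 atm) at B3LYP-D3(BJ)/def2-SVP in the gas phase raises the barrier, counted from the separated molecules, by 14.5 kcal/mol. With the softest vibrations treated differently, going from electronic energy to free energy (low modes after Grimme, 1 atm) at B3LYP-D3(BJ)/def2-SVP in the gas phase raises the barrier, counted from the separated molecules, by 15.2 kcal/mol. The standard state of a free energy for dissolved species is a fixed reference concentration of one mole per litre for every species, in place of a reference pressure. In that convention I arrive at a 27.2 kcal/mol barrier in free energy (low modes after Grimme, 1 M) above the separated molecules at ωB97M-V/def2-TZVP//B3LYP-D3(BJ)/def2-SVP in the gas phase.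

Last, the starting point of the count. From where else can I count? My second answer for this saddle point is a 21.0 kcal/mol barrier in electronic energy above the complex of the two partners at ωB97M-V/def2-TZVP//B3LYP-D3(BJ)/def2-SVP in the gas phase.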